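`O=[C:2]1[O:4][CH2:6][C@H:8]1OC(F)(F)F>>O=[C:2]=[O:4].FC(F)(F)O[CH:8]=[CH2:6]`

`O=[C:2]1[O:4][CH2:6][C@H:8]1c1ccccn1>>O=[C:2]=[O:4].c1ccc([CH:8]=[CH2:6])nc1`

Taken from left to right as drawn, each of the two reactions is a loss of carbon dioxide from a beta-lactone ([2+2] cycloreversion to an alkene).

In the trifluoromethoxy member and the 2-pyridyl member alike, the left-hand side is one molecule with a four-membered lactone ring. In that ring, the carbonyl carbon C2 is bonded to the ring oxygen O4, O4 to the methylene carbon C6, C6 to the ring carbon C8, and C8 back to C2. The right-hand side of each is two molecules: carbon dioxide, which holds C2, O4 and the carbonyl oxygen, and an alkene, which holds C8 and C6. Two bonds break in both reactions, C8-C2 and C6-O4. C8-C6 rises to a double bond, and O4-C2 rises to a double bond. The one group that changes stands on C8. The trifluoromethoxy member has a trifluoromethoxy group there, attached through its oxygen; the 2-pyridyl member has a 2-pyridyl ring, attached through the ring carbon next to the ring nitrogen. On the left-hand side the group sits directly on an atom whose bonds change, one bond away from C2 and from C6. On the right-hand side it is on C8, now an alkene carbon next to the methylene end C6, and the carbon dioxide carries none of it.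

The four numbers rest on the structures optimised at B3LYP-D3(BJ)/def2-SVP; one definition serves both members: right-hand side less left-hand side, taken between the separate, relaxed molecules of the two sides; the reaction energies compared are electronic ones, for the gas phase; which member has the lower, that is the more negative, reaction energy is said only for differences above 1.0 kcal/mol.

The trifluoromethoxy member has a reaction energy of -16.7 kcal/mol at B3LYP-D3(BJ)/def2-SVP, the 2-pyridyl member one of -13.0 kcal/mol: the trifluoromethoxy member is lower in reaction energy by 3.7 kcal/mol.

At ωB97M-V/def2-TZVP the trifluoromethoxy member shows a reaction energy of -16.4 kcal/mol, the 2-pyridyl member one of -11.4 kcal/mol; the trifluoromethoxy member's reaction energy is the lower of the two, by 5.0 kcal/mol.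

The difference, the 2-pyridyl member's reaction energy less the trifluoromethoxy member's, is what a formal exchange would cost or give: the 2-pyridyl member's reaction forwards together with the trifluoromethoxy member's backwards.

As the level changes, the trifluoromethoxy member's reaction energy shifts by +0.3 kcal/mol, the 2-pyridyl member's by +1.6 kcal/mol; the difference was +3.7 kcal/mol and becomes +5.0 kcal/mol: a change of 1.3 kcal/mol.

For this class the count runs over 196 pairs, which draw on 106 reactions: this change of level shifts a reaction energy by 1.2 kcal/mol and the difference within a pair by 0.5 kcal/mol, median sizes; in eight pairs out of ten the difference changes by at most 0.9 kcal/mol; a lower member is named at B3LYP-D3(BJ)/def2-SVP in 140 pairs; at ωB97M-V/def2-TZVP that member stays lower in 132, gives way in none, and the call is too close in 8; the pairs counted for the class include this pair.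

For a pair of the class that was not counted, the difference at ωB97M-V/def2-TZVP can be put equal to the one at B3LYP-D3(BJ)/def2-SVP, a rule that is off by 0.9 kcal/mol or less eight times out of ten; in 132 of the 140 ranked pairs the lower member stays the same; single reaction energies are shifted at least twice as much, 1.2 kcal/mol against 0.5 kcal/mol in the median; agreement between the two settings is counted; the accuracy of either level is a separate matter.

This pair's own difference changes by 1.3 kcal/mol between the two settings, outside the rule's 0.9 kcal/mol; the ranking is the same both times: the trifluoromethoxy member lies lower at B3LYP-D3(BJ)/def2-SVP and at ωB97M-V/def2-TZVP.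

How often such an estimate holds was counted on some computed cases of the class; for further cases it may hold less often.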